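`CC[B:6](CC)[CH2:3]/[CH:2]=[CH:4]/OC(F)(F)F>>CC[B:6](CC)[C@@H:4](OC(F)(F)F)[CH:2]=[CH2:3]`

`CC[B:6](CC)[CH2:3]/[CH:2]=[CH:4]/C>>CC[B:6](CC)[C@@H:4](C)[CH:2]=[CH2:3]`

One class holds both reactions shown: taken from left to right as drawn, either one is a 1,3-borotropic shift of an allylboron compound.

One group separates the two reactions: the trifluoromethoxy member has a trifluoromethoxy group on C4, and the methyl member has a methyl group there. On the left-hand side of each reaction stands an allylboron compound. B6 carries two ethyl groups and is bonded to C3, a methylene carbon; C3 is bonded to C2, and C2 is joined to C4 by a double bond. On the right-hand side of each stands an isomer of that compound, with B6 on C4 and a vinyl group made up of C2 and C3, C3 being its methylene end. In both members, B6-C4 forms and B6-C3 breaks. C3-C2 rises to a double bond, and C2-C4 drops to a single bond. On the right-hand side C4 is a stereocentre, drawn with one configuration. The changed group sits on C4 on both sides, directly on an atom whose bonds change. On the left-hand side, C4 bears this group while B6 stands on C3. On the right-hand side, the group and B6 share C4. The trifluoromethoxy group is attached through its oxygen, the methyl group through its carbon.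

A reaction energy is, for both members, the difference between the reactant and the product, each at its lowest located minimum, left-hand side subtracted from right-hand side; reaction energies are ranked with their signs, the more negative being the lower, and not ranked at 1.0 kcal/mol or less apart; the same structures, those optimised in the gas phase, are used in both media; the four reaction energies are electronic energies, computed at B3LYP-D3(BJ)/def2-SVP.

Taken in the gas phase, the reaction energy is 0.5 kcal/mol in the trifluoromethoxy member's case and 3.7 kcal/mol in the methyl member's; the two differ by 3.2 kcal/mol, with the trifluoromethoxy member the lower.

For the reaction energy in a conductor-like polarizable continuum model of acetonitrile the calculation returns -0.1 kcal/mol for the trifluoromethoxy member and 3.8 kcal/mol for the methyl member: the trifluoromethoxy member is lower in reaction energy by 3.9 kcal/mol.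

The difference, the methyl member's reaction energy less the trifluoromethoxy member's, is itself a reaction energy: that of a formal exchange, the methyl member's reaction run forwards and the trifluoromethoxy member's run backwards.

On going from the gas phase to the conductor-like model of acetonitrile the reaction energy of the trifluoromethoxy member shifts by -0.6 kcal/mol, the one of the methyl member by +0.1 kcal/mol; the difference was +3.2 kcal/mol and becomes +3.9 kcal/mol: a change of 0.7 kcal/mol.

Within the class (88 counted pairs from 89 reactions), a pair's difference changes by a median of 0.4 kcal/mol, against 0.3 kcal/mol for a reaction energy alone, both as sizes; in eight pairs out of ten the change is 0.7 kcal/mol or less; for the 69 pairs that can be ranked in the gas phase, the ranking in the conductor-like model of acetonitrile is the same in 68, reversed in none and too close to call in 1; this pair is part of that count.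

For a pair of the class that was not counted, estimate the difference in the conductor-like model of acetonitrile by the one in the gas phase; eight times out of ten the two lie within 0.7 kcal/mol; of the 69 ranked pairs the ranking survives in 68; for a single reaction energy the median shift, 0.3 kcal/mol, is not above the 0.4 kcal/mol by which a difference changes; agreement between the two settings is counted; the accuracy of the continuum model is a separate matter.

This pair: a change of 0.7 kcal/mol in the difference, within the 0.7 kcal/mol that covers eight pairs in ten; and the trifluoromethoxy member keeps the lower reaction energy from the gas phase to the conductor-like model of acetonitrile.

How often such an estimate holds was counted on some computed cases of the class; for further cases it may hold less often.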